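`C[C:3](=O)[OH:8].N/[CH:4]=[CH:5]/O`

Question: what does exchanging the methyl group on C5 for a hydroxy group do to the barrier and to the transition state of this addition of acetic acid to an enamine?

The single change is the group on C5. In the hydroxy member the alkene partner is `N/[CH:4]=[CH:5]/O`, in the methyl member it is `C/[CH:5]=[CH:4]/N`; the acid `C[C:3](=O)[OH:8]` is the same in both. The varied group sits directly on a reacting atom: C5 is the carbon that receives O8. The amino group sits on C4 in both members. The whole reaction of the hydroxy member is `C[C:3](=O)[OH:8].N/[CH:4]=[CH:5]/O>>C[C:3](=O)[CH:4](N)[CH:5](O)[OH:8]`, and that of the methyl member is `C[C:3](=O)[OH:8].C/[CH:5]=[CH:4]/N>>C[C:3](=O)[C@@H:4](N)[C@H:5](C)[OH:8]`.

Read off the drawn structures, the same bonds change in both. C3-C4 forms, O8-C5 forms, C3-O8 breaks, and the double bond between C4 and C5 drops to a single bond. The four reacting atoms C3, C4, C5 and O8 make up a ring of four at the saddle point. How high is the barrier in each member? How far has each bond come at the saddle point, and where does the step finish in energy?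

For the energies, the level is B3LYP-D3/TZVP in the gas phase and the energies are given in electronic energy, unless something else is named; a barrier is counted from the separate reactants, each as the data set optimised it on its own. The energies are the RGD1 data set's own, at B3LYP-D3/TZVP; the set assigned each saddle point to its reaction with a trained classifier and reports no path followed from any of them at a DFT level; bond orders and charges are ours, at B3LYP-D3(BJ)/def2-SVP on the data set's geometries. On the barrier the calculation gives a clear answer: going from the methyl member to the hydroxy member lowers the barrier in electronic energy at B3LYP-D3/TZVP in the gas phase (above the separate reactants, each as the data set optimised it on its own) by 12.6 kcal/mol, from 49.3 kcal/mol to 36.7 kcal/mol.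

Now the two transition states, bond by bond; the bond orders are of Wiberg's kind, in the IAO basis, at B3LYP-D3(BJ)/def2-SVP on the data set's geometries. The varied group stands on C5. The bond to ask about at once is O8-C5, and there the calculation finds that the share of its change in bond order that O8-C5 has made at the transition state of the hydroxy member, 27%, is smaller than that at the transition state of the methyl member, 34%. The other new bond is made at the neighbouring carbon C4, and for it the share of its change in bond order that C3-C4 has made at the transition state of the hydroxy member, 66%, is larger than that at the transition state of the methyl member, 58%. Within each member the two new bonds can be set side by side: C3-C4 is further along than O8-C5 at the transition state of the hydroxy member, and C3-C4 is further along than O8-C5 at the transition state of the methyl member. For the breaking bond, at the transition state of the hydroxy member, C3-O8 is less advanced than C3-C4, and at the transition state of the methyl member, C3-O8 is less advanced than C3-C4. Beyond these, the two members are about the same in the mean share of their change in bond order that the three forming and breaking bonds have made and the share of its change in bond order that C3-O8 has made, all at the transition state.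

How evenly do the bonds change? The calculation finds that the synchronicity at the transition state of the methyl member, 0.84, is larger than that at the transition state of the hydroxy member, 0.78. As to position, the transition state is central in both members. What remains is the product side, where the reaction energy in electronic energy at B3LYP-D3/TZVP in the gas phase (between the molecules of the two sides, each as the data set optimised it on its own) for the hydroxy member, -19.0 kcal/mol, is lower than that for the methyl member, -5.3 kcal/mol.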